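Put yourself in the forecaster's seat. You can see the structures, you can see which bonds change, and you can see what is being asked; you cannot see a single number from the calculation. Here is the reaction: `C([C:1](=O)[O-:4])([C@@H](CCCCCC)C(=O)OC)=C.[Br:5][CH2:3]C=C>>C([C@@H](CCCCCC)C(=O)OC)([C:1]([O:4][CH2:3]C=C)=O)=C.[Br-:5]`

In kind, the step is a halide displacement at carbon by a carboxylate.

Now read the drawing with me. The substrate carries a carboxylate at C1, with the formal negative charge on O4. The allyl bromide has Br5 on C3, and C3 stands next to the vinyl group. O4-C3 forms and C3-Br5 breaks.

What can you say from that alone? The forecaster pictured O4 attacking C3 from the back, with bromide leaving. It expected the vinyl group to help and to lower the barrier. It judged the carboxylate a delocalised and fairly weak nucleophile, and it thought the acrylate unit would draw further density away. It argued that the two partners would be bound to each other by ion-dipole attraction, and that some of this binding would have to be given up for the backside approach. It expected free energy corrections to change little. A real central barrier should remain on these counts, the forecaster concluded.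

And the geometry? The forecaster reasoned that an exothermic step should have a somewhat early transition state. It expected the bond to bromine to stretch considerably even so. It expected O4-C3 to remain long, well beyond its final length. It pictured long bonds on both sides of C3.

So how high is the climb?

Both energies and geometries are those of OrbMol v2, which is a neural network potential.

For all that comes next, the scale is gas-phase free energy (298 K and 1 atm, low modes treated after Grimme), from the two partners' complex, unless noted. The calculation arrives at a barrier that comes to 13.6 kcal/mol. The blind guess of 12.0 kcal/mol for the barrier came out 1.6 kcal/mol too low. The barrier belongs to one initial conformer.

Take the bond to bromine next. The optimised structures give a C3-Br5 length of 1.98 Å at the reactant end of the path, and then C3-Br5 at 2.46 Å in the transition state. The guess of 2.33 Å for C3-Br5 was 0.13 Å too short.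

What about the bonding in that picture? A word on the scale: the charges and the Wiberg bond orders come from GFN2-xTB. You find a C3-Br5 bond order of 0.48 at the saddle point, a C1-O4 bond order of 1.38 and an O4-C3 bond order of 0.28.

And the two partners? The substrate has given up charge at the transition state, and the allyl bromide has taken up charge at the saddle point.

That leaves the forming bond, where you can set O4-C3 at 1.44 Å at the end of the path against O4-C3 at 2.08 Å in the transition structure. The guess of 2.03 Å for O4-C3 came out 0.05 Å too short. The potential was trained to match ωB97M-V/def2-TZVPD.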